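Which bonds change in `C=[CH:9][C:8](=O)[N:5](O)[CH:7]=O>>C=[CH:9][CH:7]=O.O=[C:8]=[N:5]O`, and how does the barrier of this step stand between two kinds of calculation and among the steps of its class?

C7-C9 has to be made, C8-C9 and N5-C7 have to be broken, and N5-C8 rises to a double bond. The steps of one class all share one pattern of changing bonds between the same elements; in this step a carbon-carbon bond forms, a carbon-carbon bond breaks, a carbon-nitrogen bond breaks and a carbon-nitrogen single bond becomes a double bond; the members are steps that start from one molecule, taken from two public data sets and computed anew. The sorting looks at the changing bonds and at which of them share an atom, at nothing beyond in the molecule; the members hold up to 10 non-hydrogen atoms.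

The reactant `C=[CH:9][C:8](=O)[N:5](O)[CH:7]=O` is a single open-chain molecule in which N5 carries three groups: a hydroxyl group, the formyl carbon C7 and the carbonyl carbon C8. C8 bears its carbonyl oxygen and the vinyl carbon C9, whose other end is a terminal methylene. C7 bears one hydrogen and its own carbonyl oxygen. The formyl carbon C7 passes from N5 to C9, and C7, N5, C8 and C9 are the reacting atoms: at the saddle point they form a ring of four atoms. The one molecule gives two. In the aldehyde `C=[CH:9][CH:7]=O`, C7 now stands on the vinyl carbon C9. In `O=[C:8]=[N:5]O`, C8 now bears only two atoms, its oxygen and N5, with a double bond to each.

Barriers from the minimum at the reactant end of the path, in electronic energy, in the gas phase, on geometries optimised at B3LYP-D3(BJ)/def2-SVP. At B3LYP/def2-SVP this step's barrier is 72.4 kcal/mol, at B3LYP-D3(BJ)/def2-SVP 72.3 kcal/mol: a move by -0.1 kcal/mol. Its class, 162 steps computed alike, has a median of -0.6 kcal/mol for that change, with eight of ten from -1.7 kcal/mol to +0.2 kcal/mol: this step lies inside that span. A median move of -0.6 kcal/mol is less than the scatter around it: the allowance counts for more than the median; what carries over to a next step computed alike is the barrier at B3LYP/def2-SVP plus the class's median, with an allowance of 1.1 kcal/mol, as an estimate of the barrier at B3LYP-D3(BJ)/def2-SVP: it held in eight of ten or more of these steps. On this step itself the barrier at B3LYP/def2-SVP lies 0.1 kcal/mol from the one at B3LYP-D3(BJ)/def2-SVP; the median added brings it to 71.8 kcal/mol, 0.5 kcal/mol away: within the allowance; on this step the median added makes the miss larger, not smaller. The 162 steps counted include this step.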